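Look at the bonds to be made and broken in `[H]/[N:2]=[C:4](\C=C)[CH:5]([C:3]#C)[NH2:9]>>[H]/[N:9]=[CH:5]/[C:4](C=C)([C:3]#C)[NH2:2]`: C4-C3 and N2-H9 form, while C5-C3 and N9-H9 break. The steps of its class are taken from two public data sets and computed anew: those in which the same pattern of bonds between the same elements forms, breaks and changes in order.

What do you have in the reactant? You have an imine, with its double bond between C4 and N2. N2 carries one hydrogen, and C4 carries a vinyl group. The remaining neighbour of C4 is C5, a carbon with one hydrogen of its own. C5 also bears two groups: an amino group, whose nitrogen is N9, and an ethynyl group, attached through C3. H9 is one of the two hydrogens on N9.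

What is there to see on the two sides of the arrow? Both structures are neutral and hold the same atoms, which makes them isomers. Now take the carbon skeleton. C5-C3 breaks and C4-C3 forms in the same step, and the triple bond at C3 is drawn on both sides. What about the nitrogens? N9-H9 breaks and N2-H9 forms. C5-N9 rises to a double bond, and C4-N2 drops to a single bond. The vinyl group on C4 holds no reacting atom. At the saddle point, the reacting atoms form a ring of six atoms.

And what is new in the product? C4 now bears the ethynyl group and an amino group, in addition to its vinyl group and C5, and it has no hydrogen. C5 and N9 now make up a new imine, with one hydrogen on each of the two atoms.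

Geometries from B3LYP-D3(BJ)/def2-SVP; on them electronic energies in the gas phase, barriers from the minimum at the reactant end of the path. This step's barrier is 54.6 kcal/mol at M06-2X/def2-TZVP and 55.3 kcal/mol at ωB97M-V/def2-TZVP: it moves by +0.7 kcal/mol. Among the 42 steps of its class computed alike the median move is +0.7 kcal/mol; between -0.6 kcal/mol and +1.6 kcal/mol lie eight of ten: this step lies inside that span. For a next step of this class computed alike: add the class's median to the barrier at M06-2X/def2-TZVP and allow for 1.3 kcal/mol: in eight of ten or more of these steps the sum lay that near the barrier at ωB97M-V/def2-TZVP. For this step the sum is 55.3 kcal/mol and the barrier at ωB97M-V/def2-TZVP 55.3 kcal/mol: 0.0 kcal/mol apart, within the allowance; with nothing added the two barriers lie 0.7 kcal/mol apart; this step is itself among the 42 steps counted.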